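`CC[C:7]#[N+:3][N-:1]C.OC[C:4]#[CH:9]>>CC[c:7]1[n:3][n:1](C)[c:4](CO)[cH:9]1`

`CC[C:7]#[N+:3][N-:1]C.CC[C:4]#[CH:9]>>CC[c:7]1[n:3][n:1](C)[c:4](CC)[cH:9]1`

The pair shown is made of two reactions of a single class: each time, from left to right as drawn, a 1,3-dipolar cycloaddition of a nitrile imine to an alkyne.

The hydroxymethyl member and the ethyl member share one partner on the left-hand side: a nitrile imine with the chain C7, N3, N1, an ethyl group on C7 and a methyl group on N1, with a positive formal charge on N3 and a negative one on N1. Beside it stands a terminal alkyne in each case, with the triple bond between C4 and C9, a hydrogen on C9 and a substituent on C4. The right-hand side of each reaction is one molecule, a pyrazole: a five-membered ring of C7, N3, N1, C4 and C9. Two new bonds close that ring, C7-C9 and N1-C4, and neither stands on the left-hand side. The triple bonds drawn between C7 and N3 and between C9 and C4 are gone, and both pairs of atoms remain neighbours in the ring; the formal charges are gone as well. The one group that is changed is the substituent on C4: hydroxymethyl in the hydroxymethyl member, ethyl in the ethyl member. It stands directly on C4, an atom whose bonds change, on the left-hand side and on the right-hand side alike.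

Either member's reaction energy is a difference between the separate, relaxed molecules of the two sides: right-hand side less left-hand side; the same structures, optimised at B3LYP-D3(BJ)/def2-SVP, are used for both kinds of energy, and the harmonic frequencies come from that level; which member has the lower, that is the more negative, reaction energy is said only for differences above 1.0 kcal/mol; the reaction energies compared come from the single level B3LYP-D3(BJ)/def2-SVP, for the gas phase; a molecule's zero-point-corrected energy takes in, beside the electronic energy, the energy that its harmonic vibrations keep at absolute zero. Taken in electronic energy, the reaction energy is -114.9 kcal/mol in the hydroxymethyl member's case and -111.0 kcal/mol in the ethyl member's; the difference comes to 3.9 kcal/mol, and the lower value belongs to the hydroxymethyl member. The hydroxymethyl member has a reaction energy of -108.6 kcal/mol in the zero-point-corrected energy, the ethyl member one of -105.2 kcal/mol; the hydroxymethyl member's reaction energy is the lower of the two, by 3.4 kcal/mol. The difference, the ethyl member's reaction energy less the hydroxymethyl member's, is itself a reaction energy: that of a formal exchange, the ethyl member's reaction run forwards and the hydroxymethyl member's run backwards. On going from electronic energy to the zero-point-corrected energy the reaction energy of the hydroxymethyl member shifts by +6.3 kcal/mol, the one of the ethyl member by +5.8 kcal/mol; that takes the difference from +3.9 kcal/mol to +3.4 kcal/mol: a change of 0.5 kcal/mol. For 190 counted pairs from 199 reactions of the class, 0.1 kcal/mol is the median size of a difference's change, 5.9 kcal/mol that of a reaction energy's shift; in eight pairs out of ten the change is 0.4 kcal/mol or less; a lower member is named in electronic energy in 136 pairs; in the zero-point-corrected energy that member stays lower in 135, gives way in none, and the call is too close in 1; this pair is one of the pairs counted for the class. For a pair of the class that was not counted, the difference in electronic energy serves as the estimate in the zero-point-corrected energy, to within 0.4 kcal/mol eight times out of ten; of the 136 ranked pairs the ranking survives in 135; single reaction energies are shifted at least twice as much, 5.9 kcal/mol against 0.1 kcal/mol in the median; agreement between the two settings is counted; the accuracy of the harmonic treatment is a separate matter. Carried over unchanged, this pair's difference would be off by 0.5 kcal/mol, outside the 0.4 kcal/mol allowed; the ranking is the same both times: the hydroxymethyl member lies lower in electronic energy and in the zero-point-corrected energy.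

How often such an estimate holds was counted on some computed cases of the class; for further cases it may hold less often.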